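`FC(F)(F)c1ccc([N:4]=[N+:6]=[N-:2])cc1.C1CC1[CH:8]=[CH2:3]`

Start with what the drawings alone can tell. Both reactions pair the same azide, `[N-:2]=[N+:6]=[N:4]c1ccc(C(F)(F)F)cc1`, with a terminal alkene. The aryl ring with its trifluoromethyl group sits on N4, and N2 is the terminal nitrogen. In the alkene, C3 is a bare methylene end and C8 carries the one group that varies: a cyclopropyl ring in `[CH2:3]=[CH:8]C1CC1`, a methoxy group in `[CH2:3]=[CH:8]OC`, with its oxygen bonded straight to C8. N2-C8 forms at that carbon and N4-C3 forms at the other end, and a ring of five atoms closes. The varied group therefore sits on an atom that takes a new bond.

What should a change at C8 do? The forecaster reasoned that the trifluoromethyl group would make the azide the electrophilic partner and the alkene the nucleophile. It expected the methoxy oxygen to lift the alkene's filled orbital and to stabilize positive character at C8. The forecaster judged that the cyclopropyl group would also donate, but less strongly than the oxygen. The forecaster concluded that the methoxy member would have the lower barrier, and it guessed a size for the gap.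

For the comparison, energies are given in electronic energy at ωB97M-V/def2-TZVP//B3LYP-D3(BJ)/def2-SVP in the gas phase, unless something else is named, and a barrier is counted from the separated molecules. The blind forecast that the methoxy member would have the lower barrier does not hold: the barrier in electronic energy above the separated molecules at ωB97M-V/def2-TZVP//B3LYP-D3(BJ)/def2-SVP in the gas phase for the methoxy member, 23.6 kcal/mol, is higher than that for the cyclopropyl member, 20.3 kcal/mol. Now the size of the gap: the blind forecast of 3.5 kcal/mol for the gap by which the methoxy member would lie below the other, both barriers taken in electronic energy above the separated molecules at ωB97M-V/def2-TZVP//B3LYP-D3(BJ)/def2-SVP in the gas phase, came out 6.8 kcal/mol too large. In the calculation, the barrier in electronic energy above the separated molecules at ωB97M-V/def2-TZVP//B3LYP-D3(BJ)/def2-SVP in the gas phase of the methoxy member lies 3.3 kcal/mol above that of the cyclopropyl member.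

What do the two transition states look like? Before any charge is read, charges are IAO charges and bond orders are Wiberg bond orders in the IAO basis, at B3LYP-D3(BJ)/def2-SVP. The bond to ask about is N2-C8, on the carbon that bears the group, and then N4-C3 at the methylene end. In the optimised structures, N4-C3 at the transition state of the cyclopropyl member, 2.15 Å, and N2-C8, 2.14 Å, are about the same. Across the pair, the two members are about the same in the N4-C3 distance, the N2-C8 distance and the charge on N4, all at the transition state. How far along the path do they stand? The transition state is early in both members.

Where, then, do the two members part? At C8 itself, the charge on C8 at the transition state of the methoxy member, 0.07 e, is more positive than that at the transition state of the cyclopropyl member, -0.12 e. For N2, the atom closing onto C8, the charge on N2 at the transition state of the cyclopropyl member, -0.15 e, is more positive than that at the transition state of the methoxy member, -0.19 e. At the methylene end, the charge on C3 at the transition state of the cyclopropyl member, -0.24 e, is more positive than that at the transition state of the methoxy member, -0.27 e.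

Where does the step end? The reaction energy in electronic energy between the separate, relaxed molecules of the two sides at ωB97M-V/def2-TZVP//B3LYP-D3(BJ)/def2-SVP in the gas phase for the methoxy member, -29.8 kcal/mol, is higher than that for the cyclopropyl member, -31.4 kcal/mol.

One question remains: what do the two barriers come to with the method that supplied the geometries? Computed that way, the barrier in electronic energy above the separated molecules at B3LYP-D3(BJ)/def2-SVP in the gas phase for the methoxy member, 16.9 kcal/mol, is higher than that for the cyclopropyl member, 14.1 kcal/mol.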